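How high is the barrier of the step `c1(c(N)nc(N)nc1OC[CH:2]1CCCCC1)[N+]([O-])=O.O=C1[N:5](C(=O)c2c1cccc2)[O:6]>>C1C[C:2](CCC1)COc1c([N+](=O)[O-])c(N)nc(n1)N.c12C([N:5](C(c2cccc1)=O)[OH:6])=O`, and how long are H2-O6 and C2-H2 at its transition state?

At first sight the forecaster reasoned that the oxygen radical of the phthalimide oxyl would take the tertiary ring hydrogen H2 from C2. The drawing shows a hydrogen atom transfer to the phthalimide N-oxyl radical. The forecaster expected a tertiary cyclohexyl radical and the closed-shell hydroxy imide on the product side. It reasoned that the new oxygen-hydrogen bond should be fairly weak, since the nitrogen would stabilise the radical. The forecaster judged the tertiary carbon-hydrogen bond to be the stronger one, so the step should cost energy.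

Alkyl substitution at C2 should help the developing radical, and the electrophilic oxyl should favour an electron-rich hydrogen. It thought the oxygen-bearing methylene next to C2 mildly withdrawing, and it expected the nitro-substituted pyrimidine to reduce this help slightly. A small penalty was expected at the tertiary ring position, though the near-linear approach of the oxyl oxygen should stay accessible. The forecaster pictured the two partners as bound to each other away from the cyclohexyl end, so reaching the transition state might cost some of that binding. The forecaster concluded that the free energy correction would add a little more to the electronic barrier.

The forecaster expected a somewhat late transition state because the step should cost energy. H2 should lie closer to O6 than to C2 in an almost linear transfer.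

For what comes next, the zero is the complex of the two partners, in gas-phase free energy (Grimme's treatment of low modes, 298 K, 1 atm). OrbMol v2 (a neural network potential) gave energies and coordinates. The potential approximates ωB97M-V with def2-TZVPD. A small network taught on like steps at the potential's target DFT level adjusted the electronic energies and left the geometries unchanged.

The height of the climb comes first. The calculation yields a barrier of 19.3 kcal/mol, and the blind forecast of 18.0 kcal/mol for the barrier was 1.3 kcal/mol too low. Between the two sides of the step stands an 11.9 kcal/mol reaction energy from the first minimum to the last, with the products still together as one complex. One arrangement and conformer of the partners was followed, and a lower one is not ruled out.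

Now the geometry. For N5-O6 in the oxyl, the optimised structures give an N5-O6 distance of 1.25 Å at the path's start, N5-O6 at 1.33 Å at the saddle and N5-O6 at 1.36 Å at the product end.

For the breaking bond, the computation shows C2-H2 at 1.09 Å at the reactant end of the path. Against that stands C2-H2 at 1.31 Å in the transition structure, and the guess of 1.33 Å for C2-H2 lay 0.02 Å too long.

The forming bond appears as H2-O6 at 0.98 Å at the end of the path. Set beside it is H2-O6 at 1.23 Å in the transition structure, and the forecast of 1.19 Å for H2-O6 came out 0.04 Å too short. The thermal terms come from the uncorrected potential.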